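In `[CH2:5]=[N+:4](C)[N-:9]C(C)=O`, N4 bears a methyl group and the formal positive charge, C5 is a methylene end doubly bonded to N4, and N9 bears an acetyl group and the formal negative charge. This reactant is a three-atom dipole as drawn. The other reactant, methyl vinyl ether, `[CH2:2]=[CH:6]OC`, carries its methoxy group on C6, and C2 is an unsubstituted methylene end. The double bond joins C6 and C2. Each path forms two bonds, one at C5 and one at N9. C5-N4 drops to a single bond and C6-C2 drops to a single bond. Each product as drawn has a five-membered ring holding both nitrogens.

The fork lies in which carbon of the double bond goes where. In the substituted carbon at carbon paths, C5-C6 forms and N9-C2 forms, as in `CC(=O)[N-:9][N+:4](C)=[CH2:5].CO[CH:6]=[CH2:2]>>CO[C@@H:6]1[CH2:5][N:4](C)[N:9](C(C)=O)[CH2:2]1`. In the substituted carbon at nitrogen paths, C5-C2 forms and N9-C6 forms, as in `CC(=O)[N-:9][N+:4](C)=[CH2:5].CO[CH:6]=[CH2:2]>>CO[C@H:6]1[N:9](C(C)=O)[N:4](C)[CH2:5][CH2:2]1`. Each connection is reached through an endo and through an exo transition state, which makes four paths from the same two reactants. The two substituted carbon at carbon paths end in the same drawn product, `CO[C@@H:6]1[CH2:5][N:4](C)[N:9](C(C)=O)[CH2:2]1`. The two substituted carbon at nitrogen paths end in products drawn as mirror images, `CO[C@@H]1CCN(C)N1C(C)=O` and `CO[C@H]1CCN(C)N1C(C)=O`, but the reactants are achiral, so each path gives both enantiomers.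

From the structures alone, the forecaster reasoned that the oxygen lone pair should push density to C2 and make it the nucleophilic end. It reasoned that the charge on N4 and the acetyl group on N9 should make C5 the electrophilic end of the dipole. The forecaster expected that C2 would bond to C5 and C6 to N9. It thought that this pairing would put the charge of an uneven transition state on a carbon next to oxygen. The forecaster expected that the two substituted carbon at nitrogen paths would have barriers below those of the two substituted carbon at carbon paths. It argued that an endo methoxy group would sit close to the methyl group on N4 and the acetyl group on N9. The forecaster expected that the exo path would have a barrier below that of the endo path in each pair.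

The level is ωB97M-V/def2-TZVP//B3LYP-D3(BJ)/def2-SVP in the gas phase and the energies are given in electronic energy, unless something else is named; a barrier is counted from the separated molecules. The blind forecast that the barriers would rise in the order the exo substituted carbon at nitrogen path, the endo substituted carbon at nitrogen path, the exo substituted carbon at carbon path and the endo substituted carbon at carbon path holds as far as the calculation tells them apart: in rising order of the barrier in electronic energy above the separated molecules at ωB97M-V/def2-TZVP//B3LYP-D3(BJ)/def2-SVP in the gas phase: the endo substituted carbon at nitrogen path, 10.9 kcal/mol, and the exo substituted carbon at nitrogen path, 11.7 kcal/mol, about the same; the endo substituted carbon at carbon path, 17.7 kcal/mol, and the exo substituted carbon at carbon path, 18.4 kcal/mol, about the same.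

Within the substituted carbon at nitrogen pair, the barrier in electronic energy above the separated molecules at ωB97M-V/def2-TZVP//B3LYP-D3(BJ)/def2-SVP in the gas phase of the exo substituted carbon at nitrogen path and that of the endo substituted carbon at nitrogen path lie 0.8 kcal/mol apart, which counts as about the same. The endo substituted carbon at nitrogen path and the exo substituted carbon at nitrogen path lie too close to name a winner. Across the two endo paths, the barrier in electronic energy above the separated molecules at ωB97M-V/def2-TZVP//B3LYP-D3(BJ)/def2-SVP in the gas phase of the endo substituted carbon at carbon path lies 6.8 kcal/mol above that of the endo substituted carbon at nitrogen path. The series as a whole covers a range of 7.5 kcal/mol between the lowest and the highest value of the barrier in electronic energy above the separated molecules at ωB97M-V/def2-TZVP//B3LYP-D3(BJ)/def2-SVP in the gas phase in the series.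

How far have the forming bonds come at the four transition states? By bond order is meant the Wiberg bond order in the IAO basis, at B3LYP-D3(BJ)/def2-SVP. C5-C6 has made 36% of its change in bond order at the transition state of the endo substituted carbon at carbon path, and N9-C2 has made 30% of its change in bond order. With the exo shape, C5-C6 has made 40% of its change in bond order at the transition state of the exo substituted carbon at carbon path, and N9-C2 has made 33% of its change in bond order. Where C5 meets C2, C5-C2 has made 40% of its change in bond order at the transition state of the endo substituted carbon at nitrogen path, and N9-C6 has made 20% of its change in bond order. At the transition state of the endo substituted carbon at nitrogen path, N9-C6 is less advanced than C5-C2. On the exo side of that connection, C5-C2 has made 36% of its change in bond order at the transition state of the exo substituted carbon at nitrogen path, and N9-C6 has made 21% of its change in bond order. The transition state is early in all four paths. For the balance between the two forming bonds, in rising order of the synchronicity at the transition state: the endo substituted carbon at nitrogen path, 0.66; the exo substituted carbon at nitrogen path, 0.75; the exo substituted carbon at carbon path, 0.90, and the endo substituted carbon at carbon path, 0.91, about the same.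

For the four ring closures, in rising order of the reaction energy in electronic energy between the separate, relaxed molecules of the two sides at ωB97M-V/def2-TZVP//B3LYP-D3(BJ)/def2-SVP in the gas phase: the endo substituted carbon at nitrogen path, -51.6 kcal/mol, and the exo substituted carbon at nitrogen path, -51.6 kcal/mol, about the same; the endo substituted carbon at carbon path, -44.6 kcal/mol, and the exo substituted carbon at carbon path, -44.6 kcal/mol, about the same. Does the reaction energy go along with the barrier here?

Among the four paths, in every pair that differs in both, the lower barrier in electronic energy above the separated molecules at ωB97M-V/def2-TZVP//B3LYP-D3(BJ)/def2-SVP in the gas phase goes with the lower reaction energy between the separate, relaxed molecules of the two sides.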